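Let us put on the board what the forecaster had and what it lacked. It had the two drawn structures, the bonds that change, the level and the medium. It had no energy, no length and no bond order from any calculation.

The reactant is `C[C:3]1(C)O[CH:5]=[CH:6][C:2]1=O`, a five-membered ring. In it C3 carries two methyl groups and the ring oxygen, and it is bonded to the carbonyl carbon C2. On the other side of the oxygen sits C5, doubly bonded to C6, and C6 closes the ring back to C2. The product is `C[C:3]1(C)O[C@@H:5]1[CH:6]=[C:2]=O`. Here the oxygen, C3 and C5 make a three-membered ring, and C6 and C2 hang outside it as a ketene. Reading one drawing against the other, C3-C5 forms and C3-C2 breaks. C2-C6 rises to a double bond, and C5-C6 drops to a single bond. The oxygen keeps both of its carbon neighbours throughout.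

Now the forecast. The forecaster pictured the step as a shift of C3 from C2 across to C5. It reasoned that the oxygen lone pairs and the two methyl groups could support C3 while it migrates. The forecaster thought that the reactant has a conjugated enone in a relaxed ring, while the product should pay for its small ring and for the exchange of a carbonyl for a ketene. The step was therefore expected to cost energy. The forecaster argued that such an alkyl migration would get little orbital help, so the barrier should lie above that of a simple pericyclic step. From the expected energy cost the forecaster inferred that the saddle point would look like the product. The breaking bond should then be well stretched, and the forming bond should be far along.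

We turn to the calculation, and we start with geometry. In the optimised saddle point the reacting atoms C3, C5, C6 and C2 form a ring of four atoms, and the path runs in one stage. The motion across the top has a single imaginary frequency of 723i cm-1. For the new bond we find C3-C5 at 1.89 Å at the transition state, on its way to C3-C5 at 1.48 Å at the product end of the path. On this distance, the blind forecast of 1.95 Å for C3-C5 at the transition state was 0.06 Å too long, which counts as a hit. The old bond starts with C3-C2 at 1.55 Å at the reactant end of the path, and the saddle point has C3-C2 at 2.24 Å at the transition state. The forecast of 2.20 Å for C3-C2 was 0.04 Å too short, which counts as a hit.

How far have the bonds come electronically? A word on terms: by bond order is meant the Wiberg bond order in the IAO basis, by charge the IAO charge, at B3LYP-D3(BJ)/def2-SVP. The two bonds to C3 show a bond order of 0.49 for C3-C5 at the transition state and a bond order of 0.25 for C3-C2. The two bonds along the chain show a bond order of 1.51 for C2-C6 and a bond order of 1.19 for C5-C6. Counted as progress, the two forming and breaking bonds have made 61% of their change in bond order on average. Where that places the saddle point on the path: the blind forecast that the transition state would be late holds: this is a late transition state.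

What remains on the board is the energy. Our convention: energies are given in electronic energy at ωB97M-V/def2-TZVP//B3LYP-D3(BJ)/def2-SVP in the gas phase, unless something else is named, and a barrier is counted from the minimum at the reactant end of the path. From one end of the path to the other the calculation finds a 34.1 kcal/mol reaction energy in electronic energy between the minima at the two ends of the path at ωB97M-V/def2-TZVP//B3LYP-D3(BJ)/def2-SVP in the gas phase. For the climb we have three levels on one set of structures, and two of them come now. One gives an 86.2 kcal/mol barrier in electronic energy above the minimum at the reactant end of the path at B3LYP-D3(BJ)/def2-SVP in the gas phase. Another gives an 86.2 kcal/mol barrier in electronic energy above the minimum at the reactant end of the path at M06-2X/def2-TZVP//B3LYP-D3(BJ)/def2-SVP in the gas phase. The third, our reference, yields an 87.5 kcal/mol barrier in electronic energy above the minimum at the reactant end of the path at ωB97M-V/def2-TZVP//B3LYP-D3(BJ)/def2-SVP in the gas phase. Against that number, the blind forecast of 47.0 kcal/mol for the barrier in electronic energy above the minimum at the reactant end of the path at ωB97M-V/def2-TZVP//B3LYP-D3(BJ)/def2-SVP in the gas phase was 40.5 kcal/mol too low.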